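I start with the step itself: `CCO[C:13]1=[CH:7][CH:5]=[C:1](C)[CH2:3][CH2:6]1.Cl[C:11]#[CH:9]>>CCO[c:13]1[cH:7][cH:5][c:1](C)[cH:3][cH:6]1.Cl[CH:11]=[CH2:9]`. I have to make H3-C9 and H6-C11, and I have to break H3-C3 and C6-H6. Now I read the drawing. The ring in `CCO[C:13]1=[CH:7][CH:5]=[C:1](C)[CH2:3][CH2:6]1` has six atoms. C3 and C6 are neighbours, and each carries a hydrogen that leaves. Both hydrogens land on `[CH:9]#[C:11]Cl`: the former H3 on C9, and the former H6 on C11, the carbon with the chlorine. C9-C11 starts as a triple bond and ends as a double bond. The ring ends as a benzene ring, `CCOc1ccc(C)cc1`. That is the ethoxy member.

The propyl member starts from `CCC[C:13]1=[CH:7][CH:5]=[C:1](C)[CH2:3][CH2:6]1`, with the same alkyne partner. One group differs, the group on C13. C13 neither gains nor loses a hydrogen. It is bonded to C6, and C6 gives up H6, so the change sits next to an atom that loses a bond. C3 lies beyond C6, seen from C13.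

I put down my questions. What does swapping the propyl group for the ethoxy group do to the barrier? Does C6-H6, the bond beside the group, stand apart from the other three at the transition state? Where does each member end?

The barrier comes up now. For the energies, unless the sentence names something else, read every energy as electronic energy at ωB97M-V/def2-TZVP on geometries from B3LYP-D3(BJ)/def2-SVP in the gas phase and every barrier as measured from the separated molecules. From the propyl member to the ethoxy member the barrier in electronic energy above the separated molecules at ωB97M-V/def2-TZVP//B3LYP-D3(BJ)/def2-SVP in the gas phase goes up by 2.0 kcal/mol, from 32.4 kcal/mol to 34.4 kcal/mol.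

Next, each transition state, bond by bond. I need a yardstick for bond change: by bond order is meant the Wiberg bond order in the IAO basis, at B3LYP-D3(BJ)/def2-SVP. I take C6-H6 now, the bond beside the group. How does it stand against H3-C3, the other breaking bond? H3-C3 and C6-H6 are about equally far along at the transition state of the ethoxy member, and at the transition state of the propyl member, C6-H6 and H3-C3 are about equally far along.

H6 moves on to C11. How does C6-H6 stand against H6-C11? At the transition state of the ethoxy member, C6-H6 and H6-C11 are about equally far along. At the transition state of the propyl member, C6-H6 and H6-C11 are about equally far along.

I turn to H3, the hydrogen on C3. How does H3-C3 stand against H3-C9? At the transition state of the ethoxy member, H3-C3 and H3-C9 are about equally far along. At the transition state of the propyl member, H3-C3 and H3-C9 are about equally far along.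

And the two new bonds, H6-C11 and H3-C9? At the transition state of the ethoxy member, H6-C11 and H3-C9 are about equally far along. H6-C11 and H3-C9 are about equally far along at the transition state of the propyl member.

I set the two members side by side, bond by bond. The two members are about the same in the mean share of their change in bond order that the four forming and breaking bonds have made, the share of its change in bond order that H3-C9 has made, the share of its change in bond order that H6-C11 has made, the share of its change in bond order that H3-C3 has made, the share of its change in bond order that C6-H6 has made and the synchronicity, all at the transition state. Where on the path does the saddle point stand? The transition state is early in both members.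

I look at the barriers once more, on the geometry calculation. The barrier in electronic energy above the separated molecules at B3LYP-D3(BJ)/def2-SVP in the gas phase for the ethoxy member, 22.8 kcal/mol, is higher than that for the propyl member, 21.4 kcal/mol.

My last question is where each member comes to rest. The reaction energy in electronic energy between the separate, relaxed molecules of the two sides at ωB97M-V/def2-TZVP//B3LYP-D3(BJ)/def2-SVP in the gas phase for the propyl member, -54.6 kcal/mol, is lower than that for the ethoxy member, -52.2 kcal/mol.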